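`C1CCCC21N=C(N(Cc1c[cH:9][c:1]3c(c[cH:11][n:3]3-[c:10]3[c:5](ccc[cH:7]3)-[c:6]3[nH]nn[n:8]3)c1)C2=O)CCCCC`
`[nH]1c2nc[cH:15][c:17](-[c:12]3[c:19](-[c:14]4ccc(F)c[cH:13]4)nc(CCO)[nH:16]3)[c:18]2cc1-c1ccccc1`

We begin at the bond that turns: N3-C10 joins the nitrogen of an indole to a benzene ring in `C1CCCC21N=C(N(Cc1c[cH:9][c:1]3c(c[cH:11][n:3]3-[c:10]3[c:5](ccc[cH:7]3)-[c:6]3[nH]nn[n:8]3)c1)C2=O)CCCCC`, compound P, and C12-C17 joins a carbon of an imidazole to the pyridine ring of a pyrrolopyridine in `[nH]1c2nc[cH:15][c:17](-[c:12]3[c:19](-[c:14]4ccc(F)c[cH:13]4)nc(CCO)[nH:16]3)[c:18]2cc1-c1ccccc1`, compound Q. The step, each time, is a rotation around the bond linking two aromatic rings, by way of the flat form. On the board, each axis sits between a fused ring on its flank and an aryl ring on the opposite flank, and that is the shared pattern. What differs at the axis itself is its ends: nitrogen and carbon in compound P, carbon at both ends in compound Q. The neural network potential OrbMol v2 supplied the structures and energies. We now write down the neighbours of each axis, taking the molecules in turn. Around N3-C10 of compound P, C11 bears a hydrogen, C1 belongs to a fused ring, C7 bears a hydrogen and C5 bears an aryl ring. Of the four atoms beside the axis of compound Q, C18 belongs to a fused ring, C15 bears a hydrogen, C19 bears an aryl ring and N16 bears a hydrogen. The aryl ring of compound P is a tetrazole held on the benzene ring, while that of compound Q is a fluorophenyl group held on the imidazole.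

Next we swing the indole round until its ring plane lies along that of the benzene ring. In the flat form of compound P C1 lines up with C7, and C11 with C5. In the first minimum the twist of one ring against the other of compound P is about 80°, at the saddle point 3°, in the second minimum about 70°. The torsion angle C1-N3-C10-C5 of compound P is 178° in the transition state. On the edge where C1 of compound P faces C7, the closest contact at the transition state is H9···H7 at 1.69 Å. Where C11 of compound P passes C5, H11···C6 closes to 2.15 Å in the transition state. N3-C10 of compound P stays at 1.42 Å throughout. We also keep our eye on the tetrazole as the indole sweeps past it. A turn about C5-C6 of compound P comes with the motion.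

Now we repeat the exercise, with the imidazole swinging past the pyrrolopyridine. At the saddle point C19 of compound Q faces C15 and N16 faces C18. The twist about C12-C17 of compound Q is about 40° in the first minimum, 4° at the saddle point and about 40° in the second minimum. Where C19 of compound Q passes C15, the nearest approach is C13···H15 at 2.50 Å. We watch the fluorophenyl group here as well. The group joined through C19-C14 of compound Q turns as well.

What does each climb cost? Gas-phase electronic energy is meant, measured from the starting minimum. Our ledger reads a 16.3 kcal/mol barrier for compound P and a climb of 4.5 kcal/mol to the saddle point for compound Q. Each barrier comes from one starting conformer only. The second minimum of compound P sits 3.0 kcal/mol above the first, which leaves 13.3 kcal/mol for the reverse step of compound P. End minus start of compound Q comes to 0.3 kcal/mol, and the two count as level. Compound Q passes over a barrier 11.8 kcal/mol lower than that of compound P. We keep the limits of this picture in view on the board. A single way over the top was located in each molecule, and more may exist. Away from the axes, the drawings carry a pentyl chain and a spiro cyclopentane in compound P, a hydroxyethyl chain and a phenyl group in compound Q. These molecules differ in more than the groups beside the axis. Our final note concerns where the numbers come from. The potential aims to copy ωB97M-V in def2-TZVPD.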